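`[CH:4]#[N+:2][CH2-:8].CN(C)C(=O)[CH:3]=[CH2:9]`

If the group on C3 of the alkene is changed from cyanomethyl to dimethylcarbamoyl, what happens to the barrier of the ring closure and to the two new bonds? The dimethylcarbamoyl member is drawn `[CH:4]#[N+:2][CH2-:8].CN(C)C(=O)[CH:3]=[CH2:9]>>CN(C)C(=O)[C@H:3]1[CH2:8][N:2]=[CH:4][CH2:9]1`, the cyanomethyl member `[CH:4]#[N+:2][CH2-:8].N#CC[CH:3]=[CH2:9]>>N#CC[C@@H:3]1[CH2:8][N:2]=[CH:4][CH2:9]1`. Both start from the same small partner, `[CH:4]#[N+:2][CH2-:8]`, and both alkenes carry their double bond between C3 and C9. Read the labels across the arrow: C4-C9 forms at one end of the alkene and C8-C3 forms at the other. Each product holds a five-membered ring with a carbon-nitrogen double bond in it. Nothing differs between the two reactions except the group on C3. That carbon gains a bond: the change stands directly on a reacting atom. Its neighbour C9 gains a bond as well.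

That leaves three plain questions. Does the swap touch the barrier at all? Does it touch C8-C3, the bond made at the very carbon that carries the group? And does C4-C9, made one atom along, feel anything?

Start with the barrier. Here the level is ωB97M-V/def2-TZVP//B3LYP-D3(BJ)/def2-SVP in the gas phase, energies are told in electronic energy and a barrier is measured from the separated molecules, save where something else is named. In the calculation, from the cyanomethyl member to the dimethylcarbamoyl member the barrier in electronic energy above the separated molecules at ωB97M-V/def2-TZVP//B3LYP-D3(BJ)/def2-SVP in the gas phase goes down by 5.4 kcal/mol, from 5.9 kcal/mol to 0.5 kcal/mol.

Now the two transition states, one bond at a time. The bond at the substituted carbon is the one to look at to begin with. In the optimised structures, C8-C3 at the transition state of the cyanomethyl member, 2.53 Å, is shorter than that bond at the transition state of the dimethylcarbamoyl member, 2.72 Å. The partner bond, at the unsubstituted end of the alkene, comes next. For that one, C4-C9 at the transition state of the dimethylcarbamoyl member, 2.29 Å, is shorter than that bond at the transition state of the cyanomethyl member, 2.35 Å. Reading each structure on its own, C4-C9 at the transition state of the dimethylcarbamoyl member, 2.29 Å, is shorter than C8-C3, 2.72 Å, and C4-C9 at the transition state of the cyanomethyl member, 2.35 Å, is shorter than C8-C3, 2.53 Å.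

Distances are one measure; the change in bonding is another. The bond orders are of Wiberg's kind, in the IAO basis, at B3LYP-D3(BJ)/def2-SVP. How much of the bond-making has been done at this point? The mean share of their change in bond order that the two forming bonds have made at the transition state of the cyanomethyl member, 25%, and that at the transition state of the dimethylcarbamoyl member, 22%, are about the same, and the transition state is early in both members. How evenly is the work shared between the two bonds? The synchronicity at the transition state of the cyanomethyl member, 0.95, is larger than that at the transition state of the dimethylcarbamoyl member, 0.75. For the cyanomethyl member the calculation adds that C4-C9 and C8-C3 are about equally far along at the transition state of the cyanomethyl member.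

What of the far end of the step, where the ring stands finished? The reaction energy in electronic energy between the separate, relaxed molecules of the two sides at ωB97M-V/def2-TZVP//B3LYP-D3(BJ)/def2-SVP in the gas phase for the cyanomethyl member, -76.9 kcal/mol, and that for the dimethylcarbamoyl member, -77.9 kcal/mol, are about the same.

That leaves the two transition states and the two barriers side by side. Does the barrier go along with the C4-C9 distance at the transition state in this pair?

In this pair the lower barrier in electronic energy above the separated molecules at ωB97M-V/def2-TZVP//B3LYP-D3(BJ)/def2-SVP in the gas phase goes with the shorter C4-C9 distance at the transition state.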